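Start with the drawing. The ring in `C[C@:6]1([CH:4]=O)[CH:7]=[CH:5][CH:9]=[C:2]1c1ccccn1` has five carbons. C6 is the one saturated ring carbon, and it carries a methyl group and a formyl group, whose carbon is C4. C6 has two ring neighbours. C7 carries only a hydrogen and is double-bonded to C5. C2 carries the pyridyl ring and is double-bonded to C9. C5 and C9 are joined by a single bond. The formyl group therefore sits next to one bare ring carbon and one carbon bearing the pyridyl ring.

Two shifts of the formyl group start from this one molecule. The first is the shift away from the group, drawn as `C[C@:6]1([CH:4]=O)[CH:7]=[CH:5][CH:9]=[C:2]1c1ccccn1>>C[C:6]1=[C:2](c2ccccn2)[CH:9]=[CH:5][C@@H:7]1[CH:4]=O`. Here C4-C7 forms and C4-C6 breaks. C6-C2 rises to a double bond and C5-C9 rises to a double bond, while C7-C5 drops to a single bond and C9-C2 drops to a single bond. The formyl group ends on C7, beside a hydrogen, and the pyridyl ring stays on a doubly bonded carbon.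

The second is the shift onto the substituted carbon, drawn as `C[C@:6]1([CH:4]=O)[CH:7]=[CH:5][CH:9]=[C:2]1c1ccccn1>>C[C:6]1=[CH:7][CH:5]=[CH:9][C@@:2]1(c1ccccn1)[CH:4]=O`. Here C4-C2 forms and C4-C6 breaks. C6-C7 rises to a double bond and C9-C5 rises to a double bond, while C2-C9 drops to a single bond and C5-C7 drops to a single bond. The formyl group ends on C2, which then holds both the pyridyl ring and the formyl group on one saturated carbon. Both products are still five-membered rings with two double bonds.

The forecaster reasoned that arrival at C2 would build a quaternary centre. It expected the arriving carbonyl carbon to find that centre shielded by the aryl ring. Arrival at C7 would meet only a hydrogen. Next the forecaster thought about conjugation between the pyridyl ring and the diene. On the path to C7, C2 would stay doubly bonded and that conjugation should last through the transition state. On the path to C2, the pyridyl ring should be pulled out of conjugation as the new bond forms. The forecaster expected that the shift away from the group would have the lower barrier. It guessed a size for the gap between the two barriers as well.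

Unless the sentence names something else, read every energy as electronic energy at ωB97M-V/def2-TZVP on geometries from B3LYP-D3(BJ)/def2-SVP in the gas phase and every barrier as measured from the reactant at its lowest located minimum. On the two barriers, the blind forecast that the shift away from the group path would have the lower barrier holds: the barrier in electronic energy above the reactant at its lowest located minimum at ωB97M-V/def2-TZVP//B3LYP-D3(BJ)/def2-SVP in the gas phase on the shift onto the substituted carbon path, 18.0 kcal/mol, is higher than that on the shift away from the group path, 16.4 kcal/mol. The blind forecast of 3.0 kcal/mol for the gap by which the shift away from the group path would lie below the other, both barriers taken in electronic energy above the reactant at its lowest located minimum at ωB97M-V/def2-TZVP//B3LYP-D3(BJ)/def2-SVP in the gas phase, came out 1.4 kcal/mol too large, which counts as a hit.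

Next, the transition states themselves. Charges are IAO charges and bond orders are Wiberg bond orders in the IAO basis, at B3LYP-D3(BJ)/def2-SVP. At the formyl carbon, C4-C7 stands at 48% of its change in bond order at the transition state of the shift away from the group path, and C4-C6 stands at 55% of its change in bond order. The other path has its own pair of bonds: C4-C2 stands at 47% of its change in bond order at the transition state of the shift onto the substituted carbon path, and C4-C6 stands at 60% of its change in bond order. The transition state is central in both paths. The two paths are about the same in the charge on C4 and the charge on C6, all at the transition state. The arriving ring carbons are where the two paths part: the optimised structures have C7 with a charge of -0.14 e at the transition state of the shift away from the group path, and beside it C2 with a charge of -0.02 e at the transition state of the shift onto the substituted carbon path.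

That brings us to the fork itself. The shift away from the group path is favoured over the shift onto the substituted carbon path, of the paths computed. In numbers, the barrier in electronic energy above the reactant at its lowest located minimum at ωB97M-V/def2-TZVP//B3LYP-D3(BJ)/def2-SVP in the gas phase of the shift away from the group path lies 1.6 kcal/mol below that of the shift onto the substituted carbon path. For the two products, the reaction energy in electronic energy between the reactant and the product, each at its lowest located minimum at ωB97M-V/def2-TZVP//B3LYP-D3(BJ)/def2-SVP in the gas phase on the shift away from the group path, 1.6 kcal/mol, is lower than that on the shift onto the substituted carbon path, 4.4 kcal/mol. A last check comes from the level used for the geometries, where the barrier in electronic energy above the reactant at its lowest located minimum at B3LYP-D3(BJ)/def2-SVP in the gas phase on the shift onto the substituted carbon path, 17.8 kcal/mol, is higher than that on the shift away from the group path, 15.9 kcal/mol.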